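In `CCc1cc[n:3][c:1]([N:7]=[N+:4]=[N-:9])c1` the azido group sits on C1, the ring carbon next to the ring nitrogen N3. N7 is the azide nitrogen bonded to C1, N4 stands in the middle of the chain with a formal positive charge, and N9 is the terminal nitrogen with a formal negative charge. The ethyl group is bonded to neither N3 nor C1: one further ring carbon separates its ring carbon from C1. Drawn in full, the step is `CCc1cc[n:3][c:1]([N:7]=[N+:4]=[N-:9])c1>>CCc1cc[n:3]2[c:1](c1)[n:7][n:4][n:9]2`. The step drawn here, read from left to right, is an azide-tetrazole ring closure. N3-N9 forms, and the new bond closes a ring through N3, C1, N7, N4 and N9. The drawn product `CCc1cc[n:3]2[n:9][n:4][n:7][c:1]2c1` has a five-membered ring fused to the six-membered ring that carried the azido group. C1-N7 and N4-N9 both stay in place and change only in order.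

How high is the saddle point between these two structures, and what becomes of that height as the kind of energy changes? Where does the step end relative to its start?

As a convention, unless something else is named, an energy here is an electronic energy at ωB97M-V/def2-TZVP on geometries from B3LYP-D3(BJ)/def2-SVP in the gas phase, and a barrier is counted from the reactant at its lowest located minimum. For the ring closure, the calculation finds a 19.9 kcal/mol barrier in electronic energy above the reactant at its lowest located minimum at ωB97M-V/def2-TZVP//B3LYP-D3(BJ)/def2-SVP in the gas phase. That bare figure opens a ladder of quantities, each of which describes one and the same saddle point. The first rung brings in zero-point energy, and the figure becomes a 19.3 kcal/mol barrier in electronic energy with zero-point energy above the reactant at its lowest located minimum at ωB97M-V/def2-TZVP//B3LYP-D3(BJ)/def2-SVP in the gas phase. Going from electronic energy to electronic energy with zero-point energy at B3LYP-D3(BJ)/def2-SVP in the gas phase moves the barrier, counted from the reactant at its lowest located minimum, by 0.5 kcal/mol, which counts as about the same. Thermal terms take the count on to an 18.7 kcal/mol barrier in enthalpy above the reactant at its lowest located minimum at ωB97M-V/def2-TZVP//B3LYP-D3(BJ)/def2-SVP in the gas phase. Going from electronic energy to enthalpy at B3LYP-D3(BJ)/def2-SVP in the gas phase lowers the barrier, counted from the reactant at its lowest located minimum, by 1.1 kcal/mol. Free energy comes next, as a 20.3 kcal/mol barrier in free energy (harmonic, 1 atm) above the reactant at its lowest located minimum at ωB97M-V/def2-TZVP//B3LYP-D3(BJ)/def2-SVP in the gas phase. Going from electronic energy to free energy (harmonic, 1 atm) at B3LYP-D3(BJ)/def2-SVP in the gas phase moves the barrier, counted from the reactant at its lowest located minimum, by 0.4 kcal/mol, which counts as about the same.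

The treatment of low modes after Grimme places the entropy of each vibration between that of a harmonic oscillator and that of a free rotor, closer to the rotor the softer the vibration, and it leaves zero-point energy and enthalpy harmonic. With that treatment the saddle point stands at a 20.1 kcal/mol barrier in free energy (low modes after Grimme, 1 atm) above the reactant at its lowest located minimum at ωB97M-V/def2-TZVP//B3LYP-D3(BJ)/def2-SVP in the gas phase. Going from electronic energy to free energy (low modes after Grimme, 1 atm) at B3LYP-D3(BJ)/def2-SVP in the gas phase moves the barrier, counted from the reactant at its lowest located minimum, by 0.2 kcal/mol, which counts as about the same.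

The standard state is the last entry on the ladder. The harmonic treatment, taken to that state, yields a 20.3 kcal/mol barrier in free energy (harmonic, 1 M) above the reactant at its lowest located minimum at ωB97M-V/def2-TZVP//B3LYP-D3(BJ)/def2-SVP in the gas phase. The treatment of low modes, taken to the same state, yields a 20.1 kcal/mol barrier in free energy (low modes after Grimme, 1 M) above the reactant at its lowest located minimum at ωB97M-V/def2-TZVP//B3LYP-D3(BJ)/def2-SVP in the gas phase.

What remains is where the step leads. The step carries a -4.6 kcal/mol reaction energy in electronic energy between the minima at the two ends of the path at ωB97M-V/def2-TZVP//B3LYP-D3(BJ)/def2-SVP in the gas phase. The same step carries a 1.1 kcal/mol reaction energy in electronic energy between the minima at the two ends of the path at B3LYP-D3(BJ)/def2-SVP in the gas phase.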